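`C[C:7](=O)/[N+:3]([O-:8])=[N:6]/N`

N6-C7 forms and C7-N3 breaks: these are the two changes that turn `C[C:7](=O)/[N+:3]([O-:8])=[N:6]/N` into `C[C:7](=O)[N:6](N)[N:3]=[O:8]`. In the reactant the acetyl carbon C7 is attached to N3, the positively charged nitrogen that carries the oxide O8 and is double-bonded to N6. In the product the same carbon is attached to N6, which also holds the amino group, while N3 and O8 are left as a nitroso group on N6.

What does the acetyl group have to pass through on its way? N3 and N6 are direct neighbours, so C7 moves from one atom to the adjacent one. At the saddle point the reacting atoms C7, N3 and N6 form a ring of three atoms. As drawn, N3-O8 rises to a double bond and N3-N6 drops to a single bond in the same step.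

Where do the structures come from? The saddle point and the minima on both sides of it were optimised at B3LYP-D3(BJ)/def2-SVP in the gas phase, and each further level named below is a single point on those structures.

How high is the barrier for this shift of the acetyl group, and what does each level make of it? One convention has to be set beforehand: what follows is electronic energy at B3LYP-D3(BJ)/def2-SVP in the gas phase wherever nothing else is named, with each barrier counted from the minimum at the reactant end of the path.

The barriers come next, taken level by level. In short, keeping the structures of the saddle point and of the minima on both sides as B3LYP-D3(BJ)/def2-SVP gave them, the barrier in electronic energy above the minimum at the reactant end of the path in the gas phase is 31.6 kcal/mol at B3LYP-D3(BJ)/def2-SVP, 31.6 kcal/mol at B3LYP/def2-SVP, 30.9 kcal/mol at M06-2X/def2-TZVP and 30.2 kcal/mol at ωB97M-V/def2-TZVP.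

What does the rearrangement give back once the acetyl group has arrived on N6? For the level of the geometries the result is a reaction energy of -5.6 kcal/mol in electronic energy between the minima at the two ends of the path at B3LYP-D3(BJ)/def2-SVP in the gas phase. With the same basis set there is a reaction energy of -5.2 kcal/mol in electronic energy between the minima at the two ends of the path at B3LYP/def2-SVP//B3LYP-D3(BJ)/def2-SVP in the gas phase. The next single point yields a reaction energy of -7.3 kcal/mol in electronic energy between the minima at the two ends of the path at M06-2X/def2-TZVP//B3LYP-D3(BJ)/def2-SVP in the gas phase. The remaining one yields a reaction energy of -7.3 kcal/mol in electronic energy between the minima at the two ends of the path at ωB97M-V/def2-TZVP//B3LYP-D3(BJ)/def2-SVP in the gas phase.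

How does each barrier stand against that of the level at which the geometries were found? Beginning with the closest relative by name, set against B3LYP-D3(BJ)/def2-SVP, B3LYP/def2-SVP//B3LYP-D3(BJ)/def2-SVP moves the barrier, counted from the minimum at the reactant end of the path, by 0.0 kcal/mol, which counts as about the same, both in electronic energy in the gas phase.

And the second single point? Here, set against B3LYP-D3(BJ)/def2-SVP, M06-2X/def2-TZVP//B3LYP-D3(BJ)/def2-SVP moves the barrier, counted from the minimum at the reactant end of the path, by 0.7 kcal/mol, which counts as about the same, both in electronic energy in the gas phase.

That leaves one level to be asked about. For it, set against B3LYP-D3(BJ)/def2-SVP, ωB97M-V/def2-TZVP//B3LYP-D3(BJ)/def2-SVP lowers the barrier, counted from the minimum at the reactant end of the path, by 1.4 kcal/mol, both in electronic energy in the gas phase.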